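The question: which bonds have to be made and which have to give way in the step `CO[C:3](=[O:1])[CH-:7][N+:2]#[C:9]c1ccc(Cl)cc1>>CO[c:3]1[o:1][c:9](-c2ccc(Cl)cc2)[n:2][cH:7]1`, and what does each side of it hold?

The step drawn here, read from left to right, is a ring closure of a C-acyl nitrile ylide to an oxazole.

One bond has to be made: C9-O1, which joins the carbonyl oxygen of the ester group to the carbon of the nitrile unit. The drawing marks no bond as broken; what happens at the other bonds is a change of multiplicity. C3-O1 drops to a single bond, and the carbonyl double bond is gone. C9-N2 drops from a triple bond to a double bond. C7-C3 rises to a double bond. The reactant side holds one open-chain molecule with two formal charges, a minus on C7 and a plus on N2. The product side holds one neutral molecule, a five-membered ring with oxygen and nitrogen in it. C9-O1 is the bond that closes this ring. C3 carries the methoxy group, C9 the para-chlorophenyl group and C7 a single hydrogen.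

The class is one in which one molecule becomes another; each reaction energy is the difference between the reactant and the product, each at its lowest located minimum: what the product side has, less what the reactant side has; the geometries, the harmonic frequencies and the energies all come from one level, B3LYP-D3(BJ)/def2-SVP in the gas phase. The correction of this step is +2.4 kcal/mol: its reaction energy is -25.1 kcal/mol in electronic energy and -22.7 kcal/mol with zero-point energy. Zero-point energy is what vibrations hold even at absolute zero, and the correction is its change from the reactant side to the product side; no molecule is gained or lost here, so the correction reflects stiffer or softer vibrations, not more or fewer of them. Over all 17,607 computed steps in which one molecule becomes another, whatever their class, none larger than 26 non-hydrogen atoms, the median correction is 0.0 kcal/mol, four in five from -0.9 kcal/mol to +1.9 kcal/mol; where no class is known, the rule by the count of molecules adds nothing to the electronic reaction energy; keep a margin of 1.9 kcal/mol. Counting this class alone, 54 steps give a median correction of +2.2 kcal/mol, four in five between +1.8 kcal/mol and +2.5 kcal/mol; this step's own correction lies inside that range. Knowing the class sharpens the estimate: add 2.2 kcal/mol to the electronic reaction energy of a further step to reach the one with zero-point energy, margin 0.4 kcal/mol (how far that range reaches from its median: at least four in five of the counted steps stay within that margin); what the margin covers is the correction's spread, not the error of a reaction energy. On this step the rule by the count of molecules adds nothing: -25.1 kcal/mol against -22.7 kcal/mol computed, 2.4 kcal/mol apart, outside the count's margin of 1.9 kcal/mol. The class's rule on this step: -25.1 kcal/mol plus 2.2 kcal/mol gives -22.9 kcal/mol, which lies 0.2 kcal/mol from the computed -22.7 kcal/mol, inside the class's margin of 0.4 kcal/mol; on this step the class's rule is the closer of the two. B3LYP-D3(BJ)/def2-SVP puts this step's electronic reaction energy too high: on the same geometries ωB97M-V/def2-TZVP gives -32.9 kcal/mol.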